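`C=[C:8](N)[C:4](=[O:6])[CH:7]=[C:9](N)N`

Let us start with the bonds. C9-C8 forms, and C4-C8 breaks. That is the skeleton of the change: the carbon C8, which carries an amino group and a terminal methylene, leaves the carbonyl carbon C4 and ends up on C9, the carbon that already bears two amino groups.

We write the reactant as `C=[C:8](N)[C:4](=[O:6])[CH:7]=[C:9](N)N` and the product as `C=[C:8](N)[C:9](N)(N)[CH:7]=[C:4]=[O:6]`. In the reactant, C4 is a ketone carbon, joined to O6, to C8 and to C7. In the product, C4 keeps only O6 and C7 as neighbours. C4-C7 rises to a double bond, and C9-C7 drops to a single bond. What remains at that end is a carbon doubly bonded on both sides, to C7 and to O6. C9, meanwhile, ends with four single bonds: two to nitrogen, one to C7, one to C8.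

Now the shape at the saddle point. C8 has to pass from C4 to C9, and C7 lies between those two carbons. At the transition state C4, C7, C9 and C8 form a ring of four atoms, while O6 stands outside that ring.

What do we want to know? How high is the barrier for passing C8 across this ring of four? And how does that number differ when the same structures are evaluated at other levels? We leave both open until the numbers are on the board.

A word on conventions before any energy: energies are given in electronic energy at B3LYP-D3(BJ)/def2-SVP in the gas phase, unless something else is named, and a barrier is counted from the minimum at the reactant end of the path.

For the step itself, the optimised structures yield a barrier in electronic energy above the minimum at the reactant end of the path at B3LYP-D3(BJ)/def2-SVP in the gas phase that comes to 64.6 kcal/mol. The product end of the path comes with a reaction energy in electronic energy between the minima at the two ends of the path at B3LYP-D3(BJ)/def2-SVP in the gas phase that comes to 23.2 kcal/mol.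

We now take the other levels one by one, starting with the one whose name stands closest to the geometry's own. Here we find a barrier in electronic energy above the minimum at the reactant end of the path at B3LYP/def2-SVP//B3LYP-D3(BJ)/def2-SVP in the gas phase that comes to 66.2 kcal/mol. Set against the starting level, in electronic energy in the gas phase, the change from B3LYP-D3(BJ)/def2-SVP to B3LYP/def2-SVP//B3LYP-D3(BJ)/def2-SVP raises the barrier, counted from the minimum at the reactant end of the path, by 1.6 kcal/mol. Its companion for the two minima is a reaction energy in electronic energy between the minima at the two ends of the path at B3LYP/def2-SVP//B3LYP-D3(BJ)/def2-SVP in the gas phase that comes to 24.3 kcal/mol.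

Next on the board is a barrier in electronic energy above the minimum at the reactant end of the path at M06-2X/def2-TZVP//B3LYP-D3(BJ)/def2-SVP in the gas phase that comes to 66.0 kcal/mol. As for the shift, in electronic energy in the gas phase, the change from B3LYP-D3(BJ)/def2-SVP to M06-2X/def2-TZVP//B3LYP-D3(BJ)/def2-SVP raises the barrier, counted from the minimum at the reactant end of the path, by 1.4 kcal/mol. Between the ends of the path we note a reaction energy in electronic energy between the minima at the two ends of the path at M06-2X/def2-TZVP//B3LYP-D3(BJ)/def2-SVP in the gas phase that comes to 18.9 kcal/mol.

The remaining level supplies a barrier in electronic energy above the minimum at the reactant end of the path at ωB97M-V/def2-TZVP//B3LYP-D3(BJ)/def2-SVP in the gas phase that comes to 65.4 kcal/mol. For the two minima it has a reaction energy in electronic energy between the minima at the two ends of the path at ωB97M-V/def2-TZVP//B3LYP-D3(BJ)/def2-SVP in the gas phase that comes to 18.5 kcal/mol. And for the comparison with where we began, in electronic energy in the gas phase, the change from B3LYP-D3(BJ)/def2-SVP to ωB97M-V/def2-TZVP//B3LYP-D3(BJ)/def2-SVP moves the barrier, counted from the minimum at the reactant end of the path, by 0.8 kcal/mol, which counts as about the same.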